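Notes to self on the ring opening of `C/C=N\N[C:7]1(O)[O:1][NH:6]1`. Start with what is drawn. C7, O1 and N6 make up a small ring of three atoms in the reactant. C7 is the busy corner: besides its two ring neighbours it carries a hydroxyl group and the nitrogen of a hydrazone chain. That chain holds a carbon-nitrogen double bond and ends in a methyl group. N6 bears one hydrogen and is joined to both C7 and O1. O1 has no substituent outside the ring.

Now the product, `[H]/[O+]=[C:7](\N/N=C\C)[NH:6][O-:1]`. The ring is gone. O1 still hangs on N6 and is drawn with a negative formal charge. The hydroxyl oxygen on C7 is drawn with a positive formal charge and a double bond to C7. The hydrazone chain and the hydrogen on N6 stay where they were, and the nitrogen-oxygen link of the old ring is kept. The whole step written out: `C/C=N\N[C:7]1(O)[O:1][NH:6]1>>[H]/[O+]=[C:7](\N/N=C\C)[NH:6][O-:1]`.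

So the bookkeeping is short. C7-O1 breaks. C7-N6 is drawn single on both sides, so I leave that one alone in these notes. The three reacting atoms are the ring itself, and the transition state has them as a ring of three atoms.

Questions to carry along the path. How long is C7-O1 at the points I look at, and what is its bond order there? Where on the path does the transition state lie? How high is the barrier? Does the path have one stage or several?

Conventions, so I do not trip over them when I reread this: the bond orders are of Wiberg's kind, in the IAO basis. Also, unless something else is named, an energy here is an electronic energy at B3LYP-D3(BJ)/def2-SVP in the gas phase, and a barrier is counted from the minimum at the reactant end of the path.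

As for the shape of the path, the path runs in one stage.

The thing to watch from the reactant end is the distance between C7 and O1, along with what the energy does as the ring corner opens. Taking a point in the opening part of the stretch, 23% into the stretch of the path in which the bonds change, the electronic energy at B3LYP-D3(BJ)/def2-SVP in the gas phase stands at 8.7 kcal/mol above the minimum at the reactant end of the path; C7-O1 is 1.54 Å long (bond order 0.76).

Next to look at: the same bond, again with its length and bond order, at the place where the energy profile has its top. There, 94% into that stretch the energy stands at 26.7 kcal/mol; C7-O1 is 2.01 Å long (bond order 0.29).

Where is the saddle point? In the calculation, the transition state comes at 94% of the stretch of the path in which the bonds change. On how that position counts, judged by how far the bond changes have come, the transition state is late.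

That leaves the height. The path's own level yields a barrier in electronic energy above the minimum at the reactant end of the path at B3LYP-D3(BJ)/def2-SVP in the gas phase that comes to 26.7 kcal/mol. A single-point energy on the same geometries gives a barrier in electronic energy above the minimum at the reactant end of the path at ωB97M-V/def2-TZVP//B3LYP-D3(BJ)/def2-SVP in the gas phase that comes to 29.8 kcal/mol.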